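`C[C:1]1=[C:5](c2c(F)c(F)c(F)c(F)c2F)[CH2:3]S[CH2:9]1`

On C1 stands a methyl group and on C5 a pentafluorophenyl group, and these two carbons share the ring double bond. C3 is joined to C5 and to sulfur and carries H3, while C9 is joined to C1 and to sulfur and carries H9. The reaction as drawn is `C[C:1]1=[C:5](c2c(F)c(F)c(F)c(F)c2F)[CH2:3]S[CH2:9]1>>C[c:1]1[c:5](-c2c(F)c(F)c(F)c(F)c2F)[cH:3]s[cH:9]1.[H][H]`. As drawn, from left to right, this step is a loss of dihydrogen from a five-membered ring (a 1,4-elimination across the ring). H3-C3 and C9-H9 break, and H3-H9 forms. In the drawn product, C3-C5 and C1-C9 rise to double bonds and C5-C1 drops to a single bond. The product ring is a thiophene.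

The forecaster expected the methyl group to be a spectator. It thought the pentafluorophenyl group would shift the energetics only slightly. The forecaster reasoned that the numbers should stay close to those of the unsubstituted parent. The forecaster pictured a synchronous transfer of the two hydrogens with both carbon-hydrogen bonds stretched at the saddle. It judged such a transfer intrinsically costly even with an aromatic ring developing. The forecaster argued that the stabilisation of the new ring should be set against the bonds lost. It thought thiophene moderately aromatic and expected the step to be uphill on the electronic surface.

How high, then, is the saddle point? As a matter of convention, energies are given in electronic energy at ωB97M-V/def2-TZVP//B3LYP-D3(BJ)/def2-SVP in the gas phase and a barrier is counted from the reactant at its lowest located minimum, unless something else is named. The calculation gives a 63.7 kcal/mol barrier at ωB97M-V/def2-TZVP//B3LYP-D3(BJ)/def2-SVP in the gas phase, in electronic energy, above the reactant at its lowest located minimum. The blind forecast of 46.0 kcal/mol for the barrier in electronic energy above the reactant at its lowest located minimum at ωB97M-V/def2-TZVP//B3LYP-D3(BJ)/def2-SVP in the gas phase lies 17.7 kcal/mol under the calculated value.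

A second starting point is open, and it comes with a 63.7 kcal/mol barrier at ωB97M-V/def2-TZVP//B3LYP-D3(BJ)/def2-SVP in the gas phase, in electronic energy, above the minimum at the reactant end of the path.

The choice of functional and basis set is the next question. Across the levels, with the saddle point and the minima on both sides kept as optimised at B3LYP-D3(BJ)/def2-SVP, the barrier in electronic energy above the reactant at its lowest located minimum in the gas phase comes to 60.1 kcal/mol at B3LYP-D3(BJ)/def2-SVP, 60.5 kcal/mol at B3LYP-D3(BJ)/def2-TZVP, 64.6 kcal/mol at M06-2X/def2-TZVP, 65.7 kcal/mol at ωB97X-D/def2-TZVP and 63.7 kcal/mol at ωB97M-V/def2-TZVP. One comparison stays with a single functional: set against B3LYP-D3(BJ)/def2-SVP, B3LYP-D3(BJ)/def2-TZVP//B3LYP-D3(BJ)/def2-SVP moves the barrier, counted from the reactant at its lowest located minimum, by 0.4 kcal/mol: the two values count as about the same; both barriers are in electronic energy in the gas phase. Another functional enters in the next comparison: set against B3LYP-D3(BJ)/def2-SVP, M06-2X/def2-TZVP//B3LYP-D3(BJ)/def2-SVP raises the barrier, counted from the reactant at its lowest located minimum, by 4.5 kcal/mol; both barriers are in electronic energy in the gas phase. For the remaining functional, set against B3LYP-D3(BJ)/def2-SVP, ωB97X-D/def2-TZVP//B3LYP-D3(BJ)/def2-SVP raises the barrier, counted from the reactant at its lowest located minimum, by 5.6 kcal/mol; both barriers are in electronic energy in the gas phase.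

Solvent comes last, with acetonitrile in two models: at B3LYP-D3(BJ)/def2-SVP, in electronic energy, a conductor-like polarizable continuum model of acetonitrile in place of the gas phase moves the barrier, counted from the reactant at its lowest located minimum, by 0.5 kcal/mol: the two values count as about the same. Next, at B3LYP-D3(BJ)/def2-SVP, in electronic energy, the SMD (solvation model based on density) continuum model of acetonitrile in place of the gas phase moves the barrier, counted from the reactant at its lowest located minimum, by 0.8 kcal/mol: the two values count as about the same. Toluene is the second solvent: at B3LYP-D3(BJ)/def2-SVP, in electronic energy, a conductor-like polarizable continuum model of toluene in place of the gas phase moves the barrier, counted from the reactant at its lowest located minimum, by 0.3 kcal/mol: the two values count as about the same. For its other model, at B3LYP-D3(BJ)/def2-SVP, in electronic energy, the SMD (solvation model based on density) continuum model of toluene in place of the gas phase moves the barrier, counted from the reactant at its lowest located minimum, by 0.7 kcal/mol: the two values count as about the same.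

The step ends with a 16.0 kcal/mol reaction energy at ωB97M-V/def2-TZVP//B3LYP-D3(BJ)/def2-SVP in the gas phase, in electronic energy, between the minima at the two ends of the path. It also carries a 14.9 kcal/mol reaction energy at B3LYP-D3(BJ)/def2-SVP in the gas phase, in electronic energy, between the minima at the two ends of the path. The calculation adds a 17.2 kcal/mol reaction energy at ωB97M-V/def2-TZVP//B3LYP-D3(BJ)/def2-SVP in the gas phase, in electronic energy, between the separate, relaxed molecules of the two sides. The blind forecast of 9.0 kcal/mol for the reaction energy in electronic energy between the separate, relaxed molecules of the two sides at ωB97M-V/def2-TZVP//B3LYP-D3(BJ)/def2-SVP in the gas phase lies 8.2 kcal/mol under the calculated value.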